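The bonds at stake in `C[C@H](C(F)F)[CH:4]=[O+:6][BH3-:8]>>C[C@H](C(F)F)[CH2:4][O:6][BH2:8]` are H8-C4, which forms, and B8-H8, which breaks: H8 moves from boron to the carbonyl carbon within one molecule. The reactant is the adduct of borane and an aldehyde: B8 carries three hydrogens, H8 among them, and a formal negative charge, and it is bound to the aldehyde oxygen O6, which carries a formal positive charge. C4 is the formyl carbon, double-bonded to O6 and bearing one hydrogen of its own. Next to it stands a stereocentre with a methyl group, a hydrogen and a difluoromethyl group. C4-O6 drops to a single bond. In the product C4 is a methylene carbon bearing the former H8 beside its own hydrogen, O6 is a neutral oxygen between C4 and B8, and B8 is a neutral boron with two hydrogens left.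

37 reactions that we have computed ourselves make up a card (a summary in numbers, counted over reactions of one class) of this reaction's class: each is, as drawn, a hydride shift from boron to carbon in the Lewis adduct of a borane and a carbonyl compound; without exception they start from the adduct of an aldehyde whose formyl group stands on a saturated carbon, and borane or dimethylborane, and have their barrier counted from that adduct, not from the free reactants. Energies are electronic energies at ωB97M-V/def2-TZVP//B3LYP-D3(BJ)/def2-SVP in the gas phase; a barrier counts from the minimum at the reactant end of the path. Eight of ten barriers of the card lie between 11.0 kcal/mol and 14.1 kcal/mol; the median is 13.3 kcal/mol. For a member left out, the estimate by the others' median lies 0.9 kcal/mol from its calculated barrier on the mean; it comes within two kcal/mol for 86% of the members. The estimate for this reaction is 13.3 kcal/mol: the median of the members beside it. The barrier that the calculation finds for this reaction is 13.3 kcal/mol. This reaction's barrier falls inside the span of eight of ten of the card's barriers. Estimate and calculation agree to the tenth, where the card's mean error is 0.9 kcal/mol. At the saddle point, for H8-C4 eight of ten of the card's reactions have 1.94 Å to 2.12 Å, the card estimates 2.07 Å, and the calculation gives 2.08 Å; for B8-H8 eight of ten of the card's reactions have 1.24 Å to 1.26 Å, the card estimates 1.24 Å, and the calculation gives 1.24 Å.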